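Start with what is drawn: `C(O[C@@H]1O[C@@H]([C@H]([C@H](O)[C@H]1O)O)C(=O)O)(/[CH:2]=[CH:5]/c1c(cc(c(OC)c1OC)OC)OC)=O.[cH:7]1[cH:9][cH:1][cH:6]o1>>[C@H:7]12O[C@@H:6]([C@H:2](C(=O)O[C@H]3[C@H](O)[C@H]([C@@H]([C@@H](C(=O)O)O3)O)O)[C@H:5]2c2c(c(OC)c(OC)cc2OC)OC)[CH:1]=[CH:9]1`. On the left stands the substrate. Its alkene carbons are C5 and C2, with C5 bearing a benzene ring with four methoxy groups, and C2 bearing the ester group, whose single-bonded oxygen is attached to a sugar ring. Beside it you have the furan, where C7 and C6 are bonded to the ring oxygen and C9 and C1 sit between them. What changes on the right? Two bonds form, C5-C7 and C2-C6. C5-C2 falls to a single bond, and so do C7-C9 and C1-C6, while C9-C1 becomes double. In the product the furan oxygen bridges C6 and C7.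

As drawn, the step is a Diels-Alder reaction.

What would you forecast from the drawings? The forecaster reasoned that the furan would be a poor diene because the reaction would sacrifice the stabilisation of its ring. The forecaster expected a weak alkene as well, with only one activating ester group and a donating ring on C5. Forming the product should also give up the conjugation between that ring and the alkene. In the forecaster's view the ortho methoxy groups would impede the approach of the furan to C5. The forecaster concluded that these costs would push the barrier up.

And the two new bonds? The forecaster expected them to differ at the saddle point. Reduced electrophilicity and the impeded approach at C5 should hold C5-C7 back, while the less encumbered C2 should come closer to the furan. The forecaster judged that positive charge building at C5 would be stabilised by the electron-rich ring. It guessed C2-C6 as the shorter forming bond and C5-C7 as the longer one.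

Both energies and geometries were obtained with a neural network potential, OrbMol v2. The potential aims to copy ωB97M-V/def2-TZVPD. A small network trained on like steps at the potential's target DFT level corrected geometries and energies alike. Numbers mean gas-phase electronic energy, counted from the complex of the two partners.

How high is the climb, then? The computation shows a 24.7 kcal/mol barrier. The blind forecast of 30.0 kcal/mol for the barrier turned out 5.3 kcal/mol too high. For the overall step you have a -5.7 kcal/mol reaction energy, between the path's two minima. Only one starting arrangement and conformer of the partners was followed.

How far have the bonds changed at the transition state? GFN2-xTB yielded both the charges and the Wiberg bond orders. Inside the furan ring you see C7-C9 with a bond order of 1.28 at the saddle, C1-C6 with a bond order of 1.29 and C9-C1 with a bond order of 1.57. The alkene of the substrate appears as C5-C2 with a bond order of 1.36. The new bonds appear as C5-C7 with a bond order of 0.42 and C2-C6 with a bond order of 0.35.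

What about charge between the partners? The substrate has taken up electron density at the saddle point, and the furan has given up electron density at the transition state.

Now the lengths. The optimised product has C5-C7 measuring 1.57 Å at the path's end and C2-C6 at 1.57 Å at the path's product end. At the saddle point you find C5-C7 at 2.05 Å at the saddle point. The guess of 2.38 Å for C5-C7 proved 0.33 Å too long. C5-C7 in the transition structure, 2.05 Å, is shorter than C2-C6, 2.13 Å. The guess that C2-C6 would be the shorter forming bond did not hold. The blind guess of 2.08 Å for C2-C6 in the transition structure proved 0.05 Å too short. The carbonyl group on the alkene lies under the diene (endo), and the other approach is not told here.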